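`[CH:7]#[N+:6][CH2-:8].CCOC(=O)/[CH:1]=[CH:2]/C`

What does this step make and unmake among its labelled atoms, and how does it stand in its class?

C1 carries an ethyl ester group and C2 a methyl group in the reaction `[CH:7]#[N+:6][CH2-:8].CCOC(=O)/[CH:1]=[CH:2]/C>>CCOC(=O)[C@H:1]1[CH:7]=[N:6][CH2:8][C@@H:2]1C`. As drawn, from left to right, this step is a 1,3-dipolar cycloaddition of a nitrile ylide to an alkene.

The ylide `[CH:7]#[N+:6][CH2-:8]` is a chain of three heavy atoms. C7 bears one hydrogen and is triply bonded to N6, which has a formal positive charge; N6 is singly bonded to C8, a methylene end with a formal negative charge. The alkene `CCOC(=O)/[CH:1]=[CH:2]/C` has its double bond C1-C2 drawn trans, with one hydrogen on each of these two carbons, and C1 is the carbon joined to the carbonyl carbon of the ester. The product `CCOC(=O)[C@H:1]1[CH:7]=[N:6][CH2:8][C@@H:2]1C` is a neutral five-membered ring with one nitrogen atom. Two bonds are new on the product side: C7-C1 forms and C8-C2 forms. C1-C2 drops to a single bond. C7 and N6, triply bonded in the ylide, stand doubly bonded in the product, and the formal charges on N6 and C8 are gone. No bond breaks, and no atom leaves its partner. C1 and C2 are drawn as stereocentres in the product.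

Each reaction energy is taken between the separate, relaxed molecules of the two sides; only the level of the energy changes: the geometries are those of B3LYP-D3(BJ)/def2-SVP; the energies are electronic, in the gas phase. This step's reaction energy reads -66.8 kcal/mol at B3LYP-D3(BJ)/def2-SVP and -61.9 kcal/mol at B3LYP-D3(BJ)/def2-TZVP; the shift is +4.9 kcal/mol. For this class (262 counted steps), the median shift is +4.9 kcal/mol and eight of ten fall between +4.1 kcal/mol and +5.8 kcal/mol; this step, one of those counted, lies inside that span. On a further step of the class, its reaction energy at B3LYP-D3(BJ)/def2-SVP plus 4.9 kcal/mol stands for the one at B3LYP-D3(BJ)/def2-TZVP; the margin is 0.9 kcal/mol, as far as that span reaches from the median; the margin is on the shift between the two levels alone, not on how accurate either level is. Worked on this step, -66.8 kcal/mol plus 4.9 kcal/mol makes -61.9 kcal/mol: the value at B3LYP-D3(BJ)/def2-TZVP, to the tenth. On the same geometries the more reliable ωB97M-V/def2-TZVP gives this step a reaction energy of -73.3 kcal/mol.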